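Let us start with the bonds, and you can follow them on `Br[c:6]1[cH:9][cH:8]o[cH:1]1.CO/[CH:7]=[CH:2]/[N+](=O)[O-]>>CO[C@H:7]1[C@@H:8]2O[C@@H:1]([C:6](Br)=[CH:9]2)[C@@H:2]1[N+](=O)[O-]`. Two new bonds close between the two molecules: C8-C7 forms, and C1-C2 forms. Inside the furan `Br[c:6]1[cH:9][cH:8]o[cH:1]1`, C8-C9 drops to a single bond and C6-C1 drops to a single bond, while C9-C6 rises to a double bond. In the nitroalkene `CO/[CH:7]=[CH:2]/[N+](=O)[O-]`, C7-C2 drops to a single bond. Which groups ride along? The bromine stands on C6, the methoxy group on C7 and the nitro group on C2, and the ring oxygen of the furan ends up as the bridge between C8 and C1 in `CO[C@@H]1[C@@H]([N+](=O)[O-])[C@H]2O[C@@H]1C=C2Br`.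

What does the saddle point look like? The reacting atoms C1, C2, C7, C8, C9 and C6 form a ring of six atoms there, and the approach is the exo one. The saddle point and the minima on both sides were optimised at B3LYP-D3(BJ)/def2-SVP; every other level you will hear about is a single point on those structures.

Now the open questions. How high is the barrier at the geometry's own level? What do the other levels make of the same step? A word on conventions before any energy: energies are given in electronic energy at B3LYP-D3(BJ)/def2-SVP in the gas phase, unless something else is named, and a barrier is counted from the separated molecules.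

For the climb to the saddle point, the calculation finds a 21.5 kcal/mol barrier in electronic energy above the separated molecules at B3LYP-D3(BJ)/def2-SVP in the gas phase. Across the whole step you have a -7.6 kcal/mol reaction energy in electronic energy between the separate, relaxed molecules of the two sides at B3LYP-D3(BJ)/def2-SVP in the gas phase.

Take next the level that shares part of its name with this one. There you meet a 30.6 kcal/mol barrier in electronic energy above the separated molecules at B3LYP/6-31G(d)//B3LYP-D3(BJ)/def2-SVP in the gas phase. As for the shift, set against B3LYP-D3(BJ)/def2-SVP, B3LYP/6-31G(d)//B3LYP-D3(BJ)/def2-SVP raises the barrier, counted from the separated molecules, by 9.0 kcal/mol, both in electronic energy in the gas phase. And from reactants to product? That comes out as a -0.8 kcal/mol reaction energy in electronic energy between the separate, relaxed molecules of the two sides at B3LYP/6-31G(d)//B3LYP-D3(BJ)/def2-SVP in the gas phase.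

Now the remaining level. Its answer for the climb is a 24.3 kcal/mol barrier in electronic energy above the separated molecules at ωB97M-V/def2-TZVP//B3LYP-D3(BJ)/def2-SVP in the gas phase. For the whole step it yields a -12.9 kcal/mol reaction energy in electronic energy between the separate, relaxed molecules of the two sides at ωB97M-V/def2-TZVP//B3LYP-D3(BJ)/def2-SVP in the gas phase. And the shift of the barrier? Here, set against B3LYP-D3(BJ)/def2-SVP, ωB97M-V/def2-TZVP//B3LYP-D3(BJ)/def2-SVP raises the barrier, counted from the separated molecules, by 2.7 kcal/mol, both in electronic energy in the gas phase.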